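`[Pd+:3]<-1([C@@H:5](C(OC)=O)[CH2:1]c2nc(N)nc3n(nnc32)[C@@H]2C[C@H](CCCO)C2(C)C)<-[P:4](c2ccccc2)(c2ccccc2)CCC[P:6]1(c1ccccc1)c1ccccc1`

The organic partner sits on Pd3 through C5, which also carries a methyl ester and one hydrogen of its own, and you asked what its neighbour C1 does with H1. Besides H1 and a second hydrogen, C1 carries a fused ring system of pyrimidine and triazole with an amino group on the pyrimidine. A triazole nitrogen holds a cyclobutane, and that ring bears a pair of methyl groups on one carbon and a hydroxypropyl chain on another. Here is the step, start on the left of the double sign and end on the right: `[Pd+:3]<-1([C@@H:5](C(OC)=O)[CH2:1]c2nc(N)nc3n(nnc32)[C@@H]2C[C@H](CCCO)C2(C)C)<-[P:4](c2ccccc2)(c2ccccc2)CCC[P:6]1(c1ccccc1)c1ccccc1>>[PdH+:3]<-1<-2(<-[CH:5](C(OC)=O)=[CH:1]2c2c3c(n(nn3)[C@H]3C(C)(C)[C@H](C3)CCCO)nc(N)n2)<-[P:4](c2ccccc2)(c2ccccc2)CCC[P:6]1(c1ccccc1)c1ccccc1`. What happens here is the loss of a beta hydrogen from a cationic palladium alkyl to the metal. An arrow in the drawing marks a ligand atom that lends electrons to the metal, and arrows from neighbouring carbons stand for one side-on hold. Both geometries and energies stem from OrbMol v2 (a neural network potential). In the starting complex Pd3 holds bis(diphenylphosphino)propane, and the system holds a single positive charge, with no counterion. P4 and P6 are the phosphorus atoms of that chelate, and both stay on the metal through the whole step. By the drawing, Pd3-H1 forms, and C1-H1 breaks; C1 joins Pd3 as part of the bound alkene. The ester, the fused rings and the cyclobutane with its chain all keep their bonds.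

The drawing leaves three things open. Does H1 touch the metal before it leaves C1? At the start H1 and C1 are held by Pd3 in an agostic contact that is not drawn. Which atoms stand opposite each other across the metal? On Pd3, C5 lies opposite P4 at the start and the former H1 opposite P6 at the end, and no rearranged form was examined. How do the ester and the fused rings lie on the new alkene? The bound alkene ends with its two groups on opposite sides of the double bond.

Now the shape, and follow H1 first, the atom that travels. C1-H1 moves from 1.18 Å in the reactant form to 1.69 Å at the saddle point, while Pd3-H1 moves from 1.59 Å at the saddle point to 1.56 Å in the product form. Next come the carbons held by the metal. Pd3-C1 is 2.29 Å in the reactant form and 2.23 Å in the transition state, and in the reactant form Pd3-C5 is 2.06 Å, at the transition state 2.17 Å, in the product form 2.29 Å. Between those carbons the story runs on. C5-C1 goes from 1.49 Å in the reactant form to 1.41 Å in the transition state and to 1.37 Å in the product form. Then turn to the phosphorus atoms. Pd3-P4 passes from 2.34 Å in the reactant form to 2.28 Å at the transition state and to 2.25 Å in the product form, and Pd3-P6 is 2.24 Å in the reactant form, 2.32 Å at the saddle and 2.36 Å in the product form. One angle at the metal completes the picture. At the saddle point the angle C5-Pd3-P6 comes to 96°; it is 98° in the reactant form and 89° in the product form.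

Now the energies, starting with where they come from. OrbMol v2 imitates ωB97M-V/def2-TZVPD, and a small network taught at this level on like steps corrected the electronic energies. The electronic energies hold no zero-point energy, while a hydrogen moves in this step. Barriers count from the starting form, as gas-phase electronic energy, where nothing else is named. The step takes a climb of 5.7 kcal/mol in electronic energy to the saddle point and an activation barrier of 4.9 kcal/mol in free energy (298 K, one atmosphere, low modes treated after Grimme). The barrier belongs to one starting conformer. Counted from the start, the final form is 4.0 kcal/mol higher in electronic energy, and the free energy of the step at 298 K comes to 3.5 kcal/mol. The thermal terms come from the uncorrected potential. One barrier of the step, forward or back, lies near the method's error. Just this one step of the cycle was computed.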